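`C=[C:8]([O:7][CH3:2])[NH:6]N`

Four atoms make up the ring in which everything changes: C2, O7, C8 and N6. In the reactant `C=[C:8]([O:7][CH3:2])[NH:6]N` the methyl carbon C2 hangs on O7, O7 hangs on C8, and C8 carries N6. In the products `N[NH:6][CH3:2]` and `C=[C:8]=[O:7]` the methyl group sits on nitrogen. Read off the drawings, C2-N6 forms, C2-O7 breaks and N6-C8 breaks, while C8-O7 rises to a double bond.

What is changed between the two reactions? One group on N6: a hydrogen in the one case, an amino group in the other, giving `C=[C:8]([O:7][CH3:2])[N:6](N)N`. Where does that group sit? Directly on a reacting atom, the one that takes up the bond to C2 and gives up the bond to C8. Nothing else in the skeleton differs.

What has to be known before anything is claimed about this change? How high is each barrier? Does the geometry of the four-membered ring at the saddle point respond? Where does each step come out in energy?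

Any energy needs its convention named beforehand: the level is B3LYP-D3/TZVP in the gas phase and the energies are given in electronic energy, unless something else is named; a barrier is counted from the reactant as the data set optimised it on its own. The energies are the RGD1 data set's own, at B3LYP-D3/TZVP; the set assigned each saddle point to its reaction with a trained classifier and reports no path followed from any of them at a DFT level; bond orders and charges are ours, at B3LYP-D3(BJ)/def2-SVP on the data set's geometries.

Now the barrier. According to the calculation, going from the hydrogen member to the amino member lowers the barrier in electronic energy at B3LYP-D3/TZVP in the gas phase (above the reactant as the data set optimised it on its own) by 10.8 kcal/mol, from 63.7 kcal/mol to 52.9 kcal/mol.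

Does the saddle point itself look different in the two cases? A yardstick is needed for that question: bond orders are Wiberg bond orders in the IAO basis, at B3LYP-D3(BJ)/def2-SVP on the data set's geometries. The changed group stands on N6. The bond to ask about next is C2-N6, set against the bond that C2 gives up. For the hydrogen member, at the transition state of the hydrogen member, C2-N6 is less advanced than C2-O7. For the amino member, C2-O7 is further along than C2-N6 at the transition state of the amino member.

The other bond at N6 is N6-C8. How does it stand against the methyl-oxygen bond? In the computed bond orders, C2-O7 is further along than N6-C8 at the transition state of the hydrogen member. With the amino group in place, at the transition state of the amino member, C2-O7 is further along than N6-C8.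

And the lengths and shares, set side by side? The optimised structures show that the two members are about the same in the C2-N6 distance, the C2-O7 distance, the N6-C8 distance, the share of its change in bond order that C2-N6 has made, the share of its change in bond order that C2-O7 has made and the share of its change in bond order that N6-C8 has made, all at the transition state. On where the saddle point lies between the two sides: the transition state is early in both members.

One question remains, the energy of the product side. The computed structures of the two sides yield a reaction energy for the hydrogen member of 10.4 kcal/mol in electronic energy at B3LYP-D3/TZVP in the gas phase (between the molecules of the two sides, each as the data set optimised it on its own). With two amino groups on N6 there is a reaction energy for the amino member of 1.9 kcal/mol in electronic energy at B3LYP-D3/TZVP in the gas phase (between the molecules of the two sides, each as the data set optimised it on its own). Set side by side, the reaction energy in electronic energy at B3LYP-D3/TZVP in the gas phase (between the molecules of the two sides, each as the data set optimised it on its own) for the hydrogen member, 10.4 kcal/mol, is higher than that for the amino member, 1.9 kcal/mol.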